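How far along its path does the saddle point of this step lie, and where does that place the step among the others of its class?

At the reactant end of the path no bond has started to change, and the two ketenes on the left of the reaction stand as drawn: `BrC=[C:3]=[O:8].C[C:4](F)=[C:5]=O>>C[C@@:4]1(F)/[C:3](=C\Br)[O:8][C:5]1=O`. The step drawn here, read from left to right, is a [2+2] cycloaddition of two ketenes to a 4-alkylidene beta-lactone (the diketene type).

One ketene carries a bromine atom and a hydrogen atom on its terminal carbon. That carbon has no label, and its double bond runs to C3, the inner carbon of this partner, which is doubly bonded to O8. The other ketene carries a methyl group and a fluorine atom on C4. C4 is doubly bonded to C5, the inner carbon of this partner, and C5 is doubly bonded to an oxygen atom with no label. No atom in either molecule bears a formal charge.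

Each ketene thus brings one of its two double bonds to the reaction and keeps the other. The reacting pair of the bromine-bearing ketene is C3 and O8, and the reacting pair of the other ketene is C4 and C5.

Two bonds form in this step. C4-C3 forms between the carbon bearing methyl and fluorine and the inner carbon of the bromine-bearing partner. C5-O8 forms between the inner carbon of the fluorine-bearing partner and the oxygen of the bromine-bearing one. C4-C5 drops to a single bond, and C3-O8 drops to a single bond. No bond breaks, and every atom on the left reappears on the right.

The product holds a four-membered ring. Its atoms run C4, C3, O8, C5 and back to C4. C4 now has four different neighbours, namely the methyl group, the fluorine atom, C3 and C5, and it is a stereocentre with its configuration drawn. C3 carries an exocyclic double bond to the carbon bearing bromine and hydrogen, with its geometry drawn as well, so the bromine atom stands one carbon away from a reacting atom. C5 is now a carbonyl carbon, and O8 is the ring oxygen that links C3 to C5.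

Counted from the complex of the two partners, the energies are electronic, at B3LYP-D3(BJ)/def2-SVP in the gas phase; how far a bond has come is measured by the share made of its change in Wiberg bond order from end to end of the path. The barrier comes to 16.4 kcal/mol, the reaction energy to -38.5 kcal/mol. At the saddle point C4-C3 measures 1.99 Å (bond order 0.39) and C5-O8 measures 2.40 Å (bond order 0.11). The 251 steps of its class, computed alike, have a median of 33% for how far the two forming bonds have come at the saddle point, and eight of ten lie between 26% and 44%; here it is 26% on the mean: this step lies at the lower edge of that span, within a point of its end. Up to a reaction energy of -30.8 kcal/mol, their median, these steps make up the more downhill half, with saddle points at a median of 28%; the other half at 39%: in this class the bonds have come less far at the saddle points of the more downhill steps; this step is of the more downhill half. Three classes, computed alike and ordered by their median reaction energies, each with that median and, behind it, the median of how far the bonds have come at its saddle points: 78 steps of the kind a Diels-Alder reaction with an alkyne as the dienophile: -54.9 kcal/mol, 29%; this step's own class, 251 steps: -30.8 kcal/mol, 33%; 158 steps of the kind a loss of carbon monoxide from a furan-2,3-dione to an alpha-oxoketene: +18.8 kcal/mol, 69%. Over the steps of this step's class the bond in C4-C3's place is the further along at the saddle point in 97 of every 100, the one in C5-O8's place in 0; in 3 the two are level or no call can be made; in this step C4-C3 is the further along. Within 11 points of the median of this step's class: there lie eight of ten or more of its steps, and so much a next step of the class has to allow for; less far the more downhill that next step is.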